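Question: follow the step `C[N+:7](=[CH2:1])[N-:3]C(=O)C(F)(F)F.C[C:6]#[C:4]c1ccco1>>C[N:7]1[CH2:1][C:6](C)=[C:4](c2ccco2)[N:3]1C(=O)C(F)(F)F` along its path, and state where the transition state lies, how high the barrier is and in what order the new bonds change.

Answer: begin with the groups on the reacting atoms. In `[CH2:1]=[N+:7](C)[N-:3]C(=O)C(F)(F)F` the methylene end C1 carries two hydrogens and is double-bonded to N7, and N7 also bears a methyl group and the formal positive charge. N3, joined to N7, bears the formal negative charge and an acyl group whose carbonyl carbon is attached to a trifluoromethyl group. The three atoms C1, N7 and N3 thus form a chain with charges on its two nitrogens. In `C[C:6]#[C:4]c1ccco1` a triple bond joins C6 and C4. C6 bears a methyl group, and C4 bears a furan ring through the ring carbon next to the oxygen. Neither of these two carbons carries a hydrogen.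

Now read the other side of the arrow. The product `C[C:6]1=[C:4](c2ccco2)[N:3](C(=O)C(F)(F)F)[N:7](C)[CH2:1]1` holds a five-membered ring. Going around it, one meets N7, C1, C6, C4 and N3, and then N7 again. Two bonds form, C1-C6 and N3-C4. C1-N7 drops to a single bond. C6-C4 stands as a double bond in the product, with the methyl group still on C6 and the furan ring still on C4. The methyl group on N7 and the acyl group on N3 stay where they are.

The step drawn here, read from left to right, is a 1,3-dipolar cycloaddition of an azomethine imine to an alkyne.

What remains open can come only from the calculation. For what follows, unless something else is named, an energy here is an electronic energy at B3LYP-D3(BJ)/def2-SVP in the gas phase and a barrier is counted from the complex of the two partners. In the same way, the bond orders are of Wiberg's kind, in the IAO basis.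

Where does the transition state lie? The transition state comes at 22% of the stretch of the path in which the bonds change. The atoms to watch at that place are C1 with C6 and N3 with C4. 22% of the way along the stretch of the path in which the bonds change, the electronic energy at B3LYP-D3(BJ)/def2-SVP in the gas phase lies 12.5 kcal/mol above the complex of the two partners; C1-C6 measures 2.07 Å (bond order 0.38), N3-C4 measures 2.70 Å (0.12).

How high is the barrier on this path? The calculation gives a barrier of 12.5 kcal/mol at B3LYP-D3(BJ)/def2-SVP in the gas phase, in electronic energy, above the complex of the two partners. Beside it stands a barrier of 16.8 kcal/mol at ωB97M-V/def2-TZVP//B3LYP-D3(BJ)/def2-SVP in the gas phase, in electronic energy, above the complex of the two partners.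

How far have the two forming bonds come at that transition state? The two forming bonds have made 25% of their change in bond order at the transition state, on average: by that measure (under 40% early, over 60% late) it is early; where it lies on the way, in per cent of the stretch, is another measure.

Do the two new bonds change together or one after the other? Along the path N3-C4 lags behind C1-C6. Along the path the bonds change in one stage. C1-C6 reaches half of its change at 27% of the stretch of the path in which the bonds change, and N3-C4 reaches half of its change at 71% of that stretch.

Now turn again to C1-C6 and N3-C4: 49% of the way along the stretch of the path in which the bonds change, the electronic energy at B3LYP-D3(BJ)/def2-SVP in the gas phase lies 2.7 kcal/mol above the complex of the two partners; C1-C6 measures 1.59 Å (bond order 0.86), N3-C4 measures 2.45 Å (0.27).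

At 49% of that stretch the path is not yet at its end: the energy there lies 49.3 kcal/mol above the minimum at the product end of the path. For the whole step the calculation finds a -46.6 kcal/mol reaction energy at B3LYP-D3(BJ)/def2-SVP in the gas phase, in electronic energy, between the minima at the two ends of the path.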